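Read as drawn, the reaction `C[C:7](=[C:6]=O)/[CH:9]=[C:1](\N)O>>C[C:7]12[C:6](=O)[CH:9]1[C:1]2(N)O` starts from an open chain of four carbons, and all four are reacting atoms: C1 bears an amino group and a hydroxyl group, C9 bears one hydrogen, C7 bears a methyl group, and C6 bears the oxygen of a ketene. The class of this step gathers steps that start from one molecule, drawn from a public data set and recomputed alike, in each of which, as here, two carbon-carbon bonds form and two carbon-carbon double bonds become single bonds. The sorting looks at the changing bonds and at which of them share an atom, at nothing beyond in the molecule; the members hold up to 9 non-hydrogen atoms. The reactant is a ketene: C6 is double-bonded both to its oxygen and to C7. A single bond joins C7 to C9, and a double bond joins C9 to C1. With both heteroatoms on it, C1 is the alkene end of an enol and of an enamine alike. C1-C7 forms across C9, joining the carbon with the two heteroatoms to the carbon with the methyl group. C9-C6 forms across C7, joining the carbon with the hydrogen to the ketene carbon. C1-C9 drops to a single bond, and C7-C6 drops to a single bond. The product is a bicyclic ketone: one three-membered ring of C1, C7 and C9 and another of C6, C7 and C9 share the C7-C9 bond. C6 is now the ketone carbon, C1 is a saturated ring carbon with its amino and hydroxyl groups, C7 has four carbon neighbours, and C9 has three carbon neighbours and its hydrogen. Both barriers are electronic energies in the gas phase, counted from the minimum at the reactant end of the path, on geometries from B3LYP-D3(BJ)/def2-SVP. At M06-2X/def2-TZVP this step's barrier is 42.4 kcal/mol, at ωB97M-V/def2-TZVP 43.8 kcal/mol: a move by +1.4 kcal/mol. Of its class 53 steps are computed alike: for them that move has a median of -0.8 kcal/mol, and eight of ten lie between -2.1 kcal/mol and +1.3 kcal/mol: this step lies over the upper end of that span. Here the allowance outweighs the class's median move, -0.8 kcal/mol; what carries over to a next step computed alike is the barrier at M06-2X/def2-TZVP plus the class's median, with an allowance of 2.1 kcal/mol, as an estimate of the barrier at ωB97M-V/def2-TZVP: in the class itself that held for eight of ten or more of the steps. If nothing is added, this step's barrier at M06-2X/def2-TZVP is 1.4 kcal/mol off the one at ωB97M-V/def2-TZVP; the class's median added gives a sum of 41.6 kcal/mol, 2.2 kcal/mol away: outside the allowance; on this step the median added makes the miss larger, not smaller. This step is itself among the 53 steps counted.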